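Eyes on the board, please: `N[C:4](O)=[O:5].[CH3:6][CH:14]=[CH2:9]>>N[C:4](O)([OH:5])[CH2:9][CH:14]=[CH2:6]` is the first reaction, and `C[CH:13]=[O:12].O=[N:7][CH3:1]>>C[CH:13]([O:12][N:7]=O)[CH3:1]` is the second reaction.

Start on the left of the first drawing, where you have two small molecules. One is carbamic acid: a single carbon, C4, carries an amino group, a hydroxyl group and a double bond to O5. The other is propene, a chain of three carbons with C9 as the terminal methylene, C14 as the central carbon and C6 as the methyl carbon. One hydrogen of that methyl group we will call H6, and you will want to keep your eye on it. Now walk across the arrow and ask what has become of each labelled atom.

Two bonds are new. C4-C9 forms, and that ties the end of the propene chain to the acid carbon. O5-H6 forms, and that turns the doubly bonded oxygen into a hydroxyl oxygen. One bond goes: C6-H6 breaks, so the methyl carbon hands over a hydrogen. Three further bonds stay in place and change their order. C4-O5 drops to a single bond. C14-C9 drops to a single bond. C6-C14 rises to a double bond. So the carbon-carbon double bond of propene has shifted by one position along the chain. Follow the labels round and you have the whole event in one loop: C4, O5, H6, C6, C14 and C9 are the reacting atoms, and at the transition state they form a ring of six atoms.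

What is there at the end that was absent at the start? One molecule, in which C4 has four single bonds: to the amino group, to two hydroxyl groups and to C9. The chain on C9 is now an allyl group, with C6 as its terminal methylene. The doubly bonded oxygen is gone, and every atom from the left-hand side is still present on the right. The calculation follows these two molecules through the transition state to the one product. The level is ωB97M-V/def2-TZVP on geometries from B3LYP-D3(BJ)/def2-SVP in the gas phase throughout; each barrier is counted from the separated molecules. Temperature 298.15 K; zero-point and thermal terms from a frequency calculation at B3LYP-D3(BJ)/def2-SVP. For the first reaction, in kcal/mol: 55.3 in electronic energy, 54.1 with zero-point energy, 52.9 as an enthalpy, 66.9 as a free energy (harmonic, 1 atm), 65.1 as a free energy (low modes after Grimme, 1 M).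

Now the second drawing, read the same way. On its left stand acetaldehyde and nitrosomethane. In acetaldehyde the carbon C13 carries a methyl group, a hydrogen and a double bond to O12. In nitrosomethane a methyl carbon, C1, sits on N7, and N7 carries a double bond to an oxygen that has no label.

Again two bonds are new: C13-C1 forms, and O12-N7 forms. One bond goes: C1-N7 breaks, so the methyl group of nitrosomethane has moved from nitrogen to carbon. C13-O12 drops to a single bond. The double bond from N7 to its unlabelled oxygen stands on both sides of the arrow. Here the reacting atoms are C13, O12, N7 and C1, and at the transition state they form a ring of four atoms. What travels across that ring is a whole methyl group, carbon and three hydrogens, and every bond that changes runs between heavy atoms.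

On the right you find one molecule, isopropyl nitrite. C13 now carries two methyl groups, a hydrogen and O12, O12 is joined to N7, and the carbon-nitrogen bond of the left-hand side has disappeared. A chain of carbon, oxygen, nitrogen and oxygen stands there that was absent at the start. Through that ring of four atoms the calculation carries acetaldehyde and nitrosomethane to the nitrite. For the second reaction, in kcal/mol: 54.7 in electronic energy, 55.6 with zero-point energy, 54.7 as an enthalpy, 67.6 as a free energy (harmonic, 1 atm), 65.7 as a free energy (low modes after Grimme, 1 M).

How many molecules go into each drawing, and how many come out? Two go in and one comes out, in both. Moving the standard state from 1 atm to 1 M lowers both free-energy barriers by 1.9 kcal/mol at 298.15 K (RT ln 24.46): in each reaction two molecules become one saddle point. What is left of the last step once the standard state is set aside, about +0.1 in the first reaction and about +0.1 kcal/mol in the second, is the low modes' treatment after Grimme.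

Lay the two drawings next to each other now. In the first reaction C4 starts with a double bond to O5 and ends with a new carbon neighbour, C9. In the second reaction C13 starts with a double bond to O12 and ends with a new carbon neighbour, C1. O5 takes up H6 in the first reaction. O12 takes up N7 in the second reaction. Each drawing forms two bonds and breaks one. There the likeness ends. The rings differ: six atoms in the first reaction, four in the second. What moves differs too: a hydrogen, with a double bond shifting along a carbon chain, in the first reaction; a methyl group in the second reaction, in a drawing that has no carbon-carbon double bond at all. The amino group and the original hydroxyl group on C4 stay outside the ring. The methyl group on C13 and the oxygen on N7 stay outside the ring as well.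

Side by side, one or more of the bonds that form or break in the first reaction end at a hydrogen atom, in the second reaction none does; both start from two molecules and end as one; the two are paired because their electronic barriers lie within 5.0 kcal/mol, their heavy atoms within three, they share no molecule and are not of one class. In electronic energy and in free energy (low modes after Grimme, 1 M) alike the two barriers lie within 1.0 kcal/mol of each other. Zero-point energy gives -2.1, the step to enthalpy -0.3, the step to free energy +1.1 and the last step +0.1 kcal/mol to the first reaction's barrier less the second's: in sum -1.2 kcal/mol, from +0.6 kcal/mol in electronic energy to -0.6 kcal/mol in free energy (low modes after Grimme, 1 M); a plus raises the first reaction's barrier against the second's. Of the four steps zero-point energy moves the gap most; in 57 of every 100 pairs of this kind (a hydrogen at the changing bonds in one reaction alone; both from two molecules to one) drawn as this one is, computed alike, in which one step leads at all, the same step leads; the parts of zero-point energy and of the step to free energy have opposite signs. Adding zero-point energy moves the first reaction's barrier by -1.2 and the second reaction's by +0.9 kcal/mol: the first reaction's step is the lower by 2.1 kcal/mol.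

In the drawn propene, C6-H6 sits on the methyl carbon, at the opposite end of the chain from C9. The first reaction has nine modes above 2,500 cm-1 in the two separate molecules and eight at the saddle point; the second has seven and seven; in both the first count equals the number of bonds to hydrogen atoms; the first reaction has one such mode fewer at its saddle point and one bond to hydrogen that breaks, C6-H6; the second reaction has none fewer and none that breaks. Take the stretches of bonds to hydrogen on one side and everything else on the other, and of the two zero-point steps the modes above 2,500 cm-1 give -4.7 in the first reaction and +0.3 kcal/mol in the second, 5.0 kcal/mol apart, the lower in the first reaction; all other modes together give +3.5 in the first and +0.6 kcal/mol in the second. Your pair has one named hydrogen, H6, and as in 67 of 100 pairs of this kind, the reaction with a hydrogen among the atoms whose bonds form or break has the lower zero-point step; this share is counted over all pairs of the kind, and asks only which zero-point step is the lower. In the first reaction one stretch of a bond to hydrogen, a mode above 2,500 cm-1, is there in the two separate molecules and not at the saddle point: that of the bond that breaks; its zero-point energy comes off the barrier; all other modes together take back 2.9 kcal/mol of the 5.0 kcal/mol that the modes above 2,500 cm-1 put between the two zero-point steps.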